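`N[O:8][CH3:7].C[C:3](C)=[CH:2]N`

Let us put the two reactions on the board and read them as drawn. In both, the reagent is `N[O:8][CH3:7]`: the methyl carbon C7 is bonded to O8, and O8 carries an amino group. In both, the alkene has two methyl groups on C3. The one thing that varies is the group on C2. In the amino member the alkene is `C[C:3](C)=[CH:2]N`, with an amino group on C2; in the hydrogen member it is `C[C:3](C)=[CH2:2]`, with only hydrogens there. The full reaction of the amino member reads `N[O:8][CH3:7].C[C:3](C)=[CH:2]N>>C[C:3](C)([O:8]N)[CH:2](N)[CH3:7]`. Comparing reactant and product, C7-C2 forms, O8-C3 forms and C7-O8 breaks, and the reacting atoms form a ring of four atoms at the transition state. The varied group therefore sits directly on an atom that receives a new bond, the atom that takes up the methyl carbon.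

What would one say from the structures alone? The forecaster reasoned that C2 should act as the nucleophilic end toward C7, with C3 taking positive charge until the oxygen attaches. In the hydrogen member, the forecaster argued that the two methyl groups on C3 would polarise the double bond in just that sense. For the amino member, the forecaster thought the nitrogen lone pair would push density toward C3 and would stabilise positive charge on C2, against what the transfer should need. It also expected the lone pair to repel the incoming oxygen, and it judged that the general enrichment of the alkene would help too weakly to make up for this. The forecaster expected the hydrogen member to have the lower barrier.

Before any energy goes on the board, the convention: the level is B3LYP-D3/TZVP in the gas phase and the energies are given in electronic energy, unless something else is named; a barrier is counted from the separate reactants, each as the data set optimised it on its own. The energies are the RGD1 data set's own, at B3LYP-D3/TZVP; the set assigned each saddle point to its reaction with a trained classifier and reports no path followed from any of them at a DFT level; bond orders and charges are ours, at B3LYP-D3(BJ)/def2-SVP on the data set's geometries. As to which member, the blind forecast that the hydrogen member would have the lower barrier holds: the barrier in electronic energy at B3LYP-D3/TZVP in the gas phase (above the separate reactants, each as the data set optimised it on its own) for the amino member, 65.4 kcal/mol, is higher than that for the hydrogen member, 64.3 kcal/mol. On the size of the gap, the blind forecast of 4.0 kcal/mol for the gap by which the hydrogen member would lie below the other, both barriers taken in electronic energy at B3LYP-D3/TZVP in the gas phase (above the separate reactants, each as the data set optimised it on its own), came out 2.9 kcal/mol too large. From one member to the other, the barrier in electronic energy at B3LYP-D3/TZVP in the gas phase (above the separate reactants, each as the data set optimised it on its own) of the amino member lies 1.1 kcal/mol above that of the hydrogen member.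

Now we look at each saddle point, and for that we need a definition: by bond order is meant the Wiberg bond order in the IAO basis, at B3LYP-D3(BJ)/def2-SVP on the data set's geometries. The group stands on C2. The bond we ask about at once is C7-C2, where the share of its change in bond order that C7-C2 has made at the transition state of the hydrogen member, 42%, and that at the transition state of the amino member, 38%, are about the same. Next is the bond at the neighbouring carbon: the share of its change in bond order that O8-C3 has made at the transition state of the hydrogen member, 37%, and that at the transition state of the amino member, 40%, are about the same. Then the bond that breaks in the reagent: the share of its change in bond order that O8-C7 has made at the transition state of the hydrogen member, 56%, and the share of its change in bond order that C7-O8 has made at the transition state of the amino member, 59%, are about the same. Within the amino member, at the transition state of the amino member, C7-O8 is further along than C7-C2, and O8-C3 and C7-C2 are about equally far along at the transition state of the amino member. Within the hydrogen member, at the transition state of the hydrogen member, O8-C7 is further along than O8-C3. For the evenness of the changes, the synchronicity at the transition state of the hydrogen member, 0.88, and that at the transition state of the amino member, 0.86, are about the same. For the position, the transition state is central in both members. What remains is the product side, where the reaction energy in electronic energy at B3LYP-D3/TZVP in the gas phase (between the molecules of the two sides, each as the data set optimised it on its own) for the hydrogen member, -25.0 kcal/mol, is lower than that for the amino member, -21.9 kcal/mol.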